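How far apart do the two ways of stating this step's barrier lie, and what do I keep in mind for a further step of its kind?

Begin with the ring of atoms in which the bonds change: at the saddle point of `C[CH2:2]CC(N)(O)[CH:6]=[O:8]>>C[CH:2]1CC(N)(O)[CH:6]1[OH:8]`, the reacting atoms C2, H2, O8 and C6 form a ring of four atoms. A carbon-carbon bond forms, a hydrogen-oxygen bond forms, a carbon-hydrogen bond breaks and a carbon-oxygen double bond becomes a single bond: this pattern the step shares with the other members of its class, steps that start from one molecule, all from two public data sets, all recomputed at one level. In the steps of one class the same bonds change and the same ones share an atom; the members have at most 10 non-hydrogen atoms.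

Now read the reactant along its chain. It is an open chain of five carbons that ends in an aldehyde group. C6 is the aldehyde carbon, and it bears one hydrogen and the double bond to O8. Its neighbour in the chain is a carbon that carries an amino group and a hydroxyl group. A methylene group links that carbon to C2. C2 is a methylene carbon too: it bears H2, a second hydrogen and the methyl group at the end of the chain.

In this one step, C2-H2 breaks and O8-H2 is the new bond to that hydrogen. C2-C6 forms, and C6-O8 drops to a single bond. The product has a new ring of four carbons, closed by C2-C6. In it, C2 bears the methyl group and one hydrogen, while C6 bears one hydrogen and the new hydroxyl group.

One level throughout, B3LYP-D3(BJ)/def2-SVP, geometries and harmonic frequencies included; 298.15 K, an ideal gas at 1 atm; in this class one molecule passes through the saddle point; each barrier is taken from the minimum at the reactant end of the path. A Gibbs free energy of activation adds to the electronic barrier the changes in zero-point energy, thermal enthalpy and, times minus the temperature, entropy. This step's barrier is 84.6 kcal/mol in electronic energy and 82.5 kcal/mol in free energy: a correction of -2.1 kcal/mol. Among 96 steps of this class the correction runs from -3.3 kcal/mol to -1.1 kcal/mol in four cases of five, with -2.3 kcal/mol as its median; the step told here lies inside that range. With only the electronic barrier of a further step in hand: take off 2.3 kcal/mol, keep 1.2 kcal/mol as margin; at least four of five counted steps lay inside. What the median correction gives here, 82.3 kcal/mol, misses the computed 82.5 kcal/mol by 0.2 kcal/mol: inside the margin.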